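Two bonds have to break in `Cc1ccc([C:4]2=[C:5](C#N)[C:7](=[O:9])[C:3](=[O:6])[O:10]2)cc1>>Cc1ccc([C:4]([C:5](C#N)=[C:7]=[O:9])=[O:10])cc1.[C-:3]#[O+:6]`, O10-C3 and C3-C7, and none is drawn as forming. What does the drawing itself allow us to say? The reactant holds a five-membered ring of C4, C5, C7, C3 and O10. C4 bears a benzene ring that carries a methyl group, C5 bears the cyano group, and C7 and C3 each carry a doubly bonded oxygen, O9 and O6. With O10-C3 and C3-C7 broken, C3 leaves with O6 as carbon monoxide, and C3-O6 rises to a triple bond. An open chain stays behind: O10-C4 rises to a double bond, C5-C4 drops to a single bond, and C7-C5 rises to a double bond.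

As drawn, from left to right, this step is a loss of carbon monoxide from a furan-2,3-dione to an alpha-oxoketene.

Two things remain open, and the drawing settles neither. How high is the saddle point between these structures? And when somebody quotes that height, which height is meant: what happens to the figure from one kind of energy to the next?

A number needs its terms stated first: energies are given in electronic energy at ωB97M-V/def2-TZVP//B3LYP-D3(BJ)/def2-SVP in the gas phase and a barrier is counted from the reactant at its lowest located minimum, unless something else is named. The calculation finds a barrier of 30.0 kcal/mol at ωB97M-V/def2-TZVP//B3LYP-D3(BJ)/def2-SVP in the gas phase, in electronic energy, above the reactant at its lowest located minimum.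

What has to be known next is what the zero-point vibrations do to that figure. With them in place, the step has a barrier of 27.0 kcal/mol at ωB97M-V/def2-TZVP//B3LYP-D3(BJ)/def2-SVP in the gas phase, in electronic energy with zero-point energy, above the reactant at its lowest located minimum. What of the thermal terms? Enthalpy brings a barrier of 27.8 kcal/mol at ωB97M-V/def2-TZVP//B3LYP-D3(BJ)/def2-SVP in the gas phase, in enthalpy, above the reactant at its lowest located minimum. The next kind of energy to ask for is free energy, and the step shows a barrier of 25.6 kcal/mol at ωB97M-V/def2-TZVP//B3LYP-D3(BJ)/def2-SVP in the gas phase, in free energy (harmonic, 1 atm), above the reactant at its lowest located minimum.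

Soft vibrations deserve a separate question. The treatment after Grimme gives each vibration an entropy between that of a harmonic oscillator and that of a free rotor, closer to the rotor the softer the vibration, while zero-point energy and enthalpy stay harmonic. Treated this way, the step has a barrier of 26.1 kcal/mol at ωB97M-V/def2-TZVP//B3LYP-D3(BJ)/def2-SVP in the gas phase, in free energy (low modes after Grimme, 1 atm), above the reactant at its lowest located minimum.

One choice is still open, the standard state. The molar state brings a barrier of 25.6 kcal/mol at ωB97M-V/def2-TZVP//B3LYP-D3(BJ)/def2-SVP in the gas phase, in free energy (harmonic, 1 M), above the reactant at its lowest located minimum. With the soft vibrations treated after Grimme, it brings a barrier of 26.1 kcal/mol at ωB97M-V/def2-TZVP//B3LYP-D3(BJ)/def2-SVP in the gas phase, in free energy (low modes after Grimme, 1 M), above the reactant at its lowest located minimum.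

Where does the step lead? The step has a reaction energy of 15.9 kcal/mol at ωB97M-V/def2-TZVP//B3LYP-D3(BJ)/def2-SVP in the gas phase, in electronic energy, between the minima at the two ends of the path. The path has a reaction energy of 24.6 kcal/mol at B3LYP-D3(BJ)/def2-SVP in the gas phase, in electronic energy, between the minima at the two ends of the path.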